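Draw the two partners and look at what sits on the reacting atoms: `Fc1ccc([N:7]=[N+:3]=[N-:2])cc1.N#C[C:6](C#N)=[CH2:5]>>N#C[C:6]1(C#N)[N:7](c2ccc(F)cc2)[N:3]=[N:2][CH2:5]1`. In this azide N7 carries a 4-fluorophenyl group, N3 sits between N7 and N2, and N2 carries no group at all. On the alkene, C6 holds two cyano groups and C5 is a plain methylene end. As drawn, N7-C6 forms and N2-C5 forms, and a ring of five atoms closes. The second reaction uses the same alkene, `C=C(C#N)C#N`, with the azide `CC[N:7]=[N+:3]=[N-:2]`: an ethyl group stands on N7 in place of the 4-fluorophenyl group. So the one change sits directly on an atom that gains a bond.

From the structures one would expect the alkene with its two cyano groups to pull electrons from the azide, with N2 attacking C5. The barrier should then fall as the azide gets better at giving electrons. An ethyl group would help only a little and would not conjugate with the azide. The forecaster reasoned that the 4-fluorophenyl ring would conjugate with the azide and would make N2 a stronger attacker. Bonding at N7 should cost that azide some of its conjugation, but the forecaster judged that the gain would outweigh the cost. The forecaster expected the 4-fluorophenyl member to have the lower barrier, and it guessed the size of the gap.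

Unless the sentence names something else, read every energy as electronic energy at ωB97M-V/def2-TZVP on geometries from B3LYP-D3(BJ)/def2-SVP in the gas phase and every barrier as measured from the separated molecules. On the order of the two barriers, the blind forecast that the 4-fluorophenyl member would have the lower barrier does not hold: the barrier in electronic energy above the separated molecules at ωB97M-V/def2-TZVP//B3LYP-D3(BJ)/def2-SVP in the gas phase for the ethyl member, 15.9 kcal/mol, is lower than that for the 4-fluorophenyl member, 17.3 kcal/mol. The blind forecast of 2.0 kcal/mol for the gap by which the 4-fluorophenyl member would lie below the other, both barriers taken in electronic energy above the separated molecules at ωB97M-V/def2-TZVP//B3LYP-D3(BJ)/def2-SVP in the gas phase, came out 3.4 kcal/mol too large. From one member to the other, the barrier in electronic energy above the separated molecules at ωB97M-V/def2-TZVP//B3LYP-D3(BJ)/def2-SVP in the gas phase of the 4-fluorophenyl member lies 1.4 kcal/mol above that of the ethyl member.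

Now to the two transition states. The changed group stands on N7. The bond to look at now is N7-C6. At that bond, N7-C6 at the transition state of the ethyl member, 2.26 Å, is shorter than that bond at the transition state of the 4-fluorophenyl member, 2.34 Å. The bond orders are of Wiberg's kind, in the IAO basis, at B3LYP-D3(BJ)/def2-SVP. With that settled, the other new bond, N2-C5, comes in: the two members are about the same in the N2-C5 distance, the share of its change in bond order that N7-C6 has made and the share of its change in bond order that N2-C5 has made, all at the transition state. Taking the ethyl member alone, N7-C6 at the transition state of the ethyl member, 2.26 Å, is longer than N2-C5, 1.89 Å, and N2-C5 is further along than N7-C6 at the transition state of the ethyl member. Now the 4-fluorophenyl member: N7-C6 at the transition state of the 4-fluorophenyl member, 2.34 Å, is longer than N2-C5, 1.88 Å, and at the transition state of the 4-fluorophenyl member, N2-C5 is further along than N7-C6. As for the position along the path, the transition state is early in both members.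

At the end of the step the ring is closed, and the reaction energy in electronic energy between the separate, relaxed molecules of the two sides at ωB97M-V/def2-TZVP//B3LYP-D3(BJ)/def2-SVP in the gas phase for the 4-fluorophenyl member, -20.0 kcal/mol, is higher than that for the ethyl member, -24.1 kcal/mol. The barriers also come in a second form: the barrier in electronic energy above the separated molecules at B3LYP-D3(BJ)/def2-SVP in the gas phase for the ethyl member, 9.8 kcal/mol, and that for the 4-fluorophenyl member, 10.2 kcal/mol, are about the same.

And the N7-C6 distance at the transition state beside the barrier?

In this pair the lower barrier in electronic energy above the separated molecules at ωB97M-V/def2-TZVP//B3LYP-D3(BJ)/def2-SVP in the gas phase goes with the shorter N7-C6 distance at the transition state.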